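In `Fc1ccc([N:5]=[N+:3]=[N-:1])cc1.CS[C:2]#[CH:7]>>CS[c:2]1[n:5](-c2ccc(F)cc2)[n:3][n:1][cH:7]1`, the bonds that have to be made are N5-C2 and N1-C7, and no bond has to be broken outright. As drawn, from left to right, this step is a 1,3-dipolar cycloaddition of an azide to an alkyne. The azide is `[N-:1]=[N+:3]=[N:5]c1ccc(F)cc1`, a benzene ring with fluorine on one carbon and, para to it, a chain of three nitrogens. N5 is bonded to the ring, N3 stands in the middle of the chain with a formal positive charge, and N1 is the end atom with a formal negative charge. N5-N3 and N3-N1 are both drawn as double bonds. The alkyne is `[CH:7]#[C:2]SC`, with the triple bond C2-C7: C2 carries a methylsulfanyl group through sulfur, and C7 carries a hydrogen. The product `CS[c:2]1[cH:7][n:1][n:3][n:5]1-c1ccc(F)cc1` is a triazole, a five-membered ring of C2, N5, N3, N1 and C7 that bears no formal charge. N5-N3, N3-N1 and C2-C7 are all bonds of that ring as drawn. The methylsulfanyl group on C2 and the fluorophenyl group on N5 stand on neighbouring ring atoms. Nothing was optimised in a solvent model: the gas-phase geometries are kept, and the energy in such a model is computed on them as they are; as its zero a barrier has the separated molecules; one level serves throughout, B3LYP-D3(BJ)/def2-SVP, and the energies are electronic. For this step a barrier of 12.4 kcal/mol in the gas phase stands beside one of 13.5 kcal/mol in a conductor-like polarizable continuum model of toluene: a change of +1.1 kcal/mol. In the class as counted, 486 steps, a median shift of +1.1 kcal/mol is found, and a span of +0.6 kcal/mol to +1.7 kcal/mol for eight of ten; this step is one of the counted; it lies within that span. Should a further step of the class come up, the class's rule gives that step's barrier in the conductor-like model of toluene as the one in the gas phase plus 1.1 kcal/mol; the margin that goes with the estimate is 0.6 kcal/mol, the farthest that the span runs from its median; the margin is as wide as the shift scatters in the class and says nothing of a model's accuracy; more than half of the median shift is margin here (0.6 kcal/mol of 1.1 kcal/mol): the direction carries to a further step, the size much less so. Put to this step, the rule gives 12.4 kcal/mol plus 1.1 kcal/mol, or 13.5 kcal/mol: to the tenth the barrier computed in the conductor-like model of toluene; with nothing added the gap would be 1.1 kcal/mol.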